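Look at what sits on the reacting atoms before you think about anything else. Here is the first partner, `COc1ccc([C:3]#[N+:6][CH2-:9])cc1`. C3 carries a methoxyphenyl ring and is joined to N6 by a triple bond; N6 has a formal positive charge and C9, a methylene end, a formal negative one. Here is the second partner, `CS[C:1]#[CH:8]`. C1 carries a methylthio group, C8 carries a single hydrogen, and the two are joined by a triple bond.

Now, how can these two come together? Two ends of one molecule have to meet two ends of the other, and there are two ways to lay them side by side. In the first way, the aryl-bearing carbon reaches the bare alkyne carbon: `COc1ccc([C:3]#[N+:6][CH2-:9])cc1.CS[C:1]#[CH:8]>>COc1ccc([C:3]2=[N:6][CH2:9][C:1](SC)=[CH:8]2)cc1`. C3-C8 forms and C9-C1 forms, and the methylthio group ends up on the carbon next to the methylene. We call this the substituted carbon at unsubstituted carbon path. In the second way the pairs are swapped: `COc1ccc([C:3]#[N+:6][CH2-:9])cc1.CS[C:1]#[CH:8]>>COc1ccc([C:3]2=[N:6][CH2:9][CH:8]=[C:1]2SC)cc1`. C3-C1 forms and C9-C8 forms, and the methylthio group ends up on the carbon next to the one with the aryl ring. That one is the substituted carbon at substituted carbon path. Each product has a five-membered ring with one nitrogen in it, and the triple bond of the alkyne is drawn as a double bond in both, as is the C3-N6 triple bond.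

Which would you bet on from the drawing alone? The forecaster reasoned that C3 would be the electrophilic end of the dipole and C9 the nucleophilic end, but was probably mistaken, as the nucleophilic end of such a nitrile ylide is usually the nitrile carbon, here C3. It reasoned that the sulfur would push electron density into the triple bond and make C8 the nucleophilic carbon of the alkyne. The forecaster argued that C3 should pair with C8 and C9 with C1. It thought that the sulfur could accommodate the charge developing on C1. The forecaster reasoned that the swapped pairing would also set the aryl ring and the methylthio group right beside each other. The forecaster expected that the substituted carbon at unsubstituted carbon path would have the lower barrier.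

What follows is electronic energy at ωB97M-V/def2-TZVP on geometries from B3LYP-D3(BJ)/def2-SVP in the gas phase wherever nothing else is named, with each barrier counted from the separated molecules. As for the barriers, the blind forecast that the substituted carbon at unsubstituted carbon path would have the lower barrier does not hold: the barrier in electronic energy above the separated molecules at ωB97M-V/def2-TZVP//B3LYP-D3(BJ)/def2-SVP in the gas phase on the substituted carbon at substituted carbon path, 4.8 kcal/mol, and that on the substituted carbon at unsubstituted carbon path, 5.2 kcal/mol, are about the same.

What do the two saddle points look like? Take the substituted carbon at unsubstituted carbon path to begin with. In its optimised structure, C3-C8 at the transition state of the substituted carbon at unsubstituted carbon path, 2.39 Å, is shorter than C9-C1, 2.65 Å. By bond order is meant the Wiberg bond order in the IAO basis, at B3LYP-D3(BJ)/def2-SVP. How far has each new bond come, then? C3-C8 has covered 19% of the way to its product bond order at the transition state of the substituted carbon at unsubstituted carbon path, and C9-C1 has covered 15% of the way to its product bond order.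

Turn now to the substituted carbon at substituted carbon path. In its optimised structure, C9-C8 at the transition state of the substituted carbon at substituted carbon path, 2.40 Å, is shorter than C3-C1, 2.56 Å. C3-C1 has covered 16% of the way to its product bond order at the transition state of the substituted carbon at substituted carbon path, and C9-C8 has covered 21% of the way to its product bond order. Where do the two saddle points stand on their paths? The transition state is early in both paths.

What about the products at the end of each path? In the calculation, the reaction energy in electronic energy between the separate, relaxed molecules of the two sides at ωB97M-V/def2-TZVP//B3LYP-D3(BJ)/def2-SVP in the gas phase on the substituted carbon at substituted carbon path, -95.7 kcal/mol, is higher than that on the substituted carbon at unsubstituted carbon path, -98.9 kcal/mol. A second pair of barriers comes from the geometry calculations themselves: the barrier in electronic energy above the separated molecules at B3LYP-D3(BJ)/def2-SVP in the gas phase on the substituted carbon at substituted carbon path, 1.5 kcal/mol, and that on the substituted carbon at unsubstituted carbon path, 2.0 kcal/mol, are about the same.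

Back to the first pair of barriers: how far apart do they lie? The barrier in electronic energy above the separated molecules at ωB97M-V/def2-TZVP//B3LYP-D3(BJ)/def2-SVP in the gas phase of the substituted carbon at unsubstituted carbon path and that of the substituted carbon at substituted carbon path lie 0.4 kcal/mol apart, which counts as about the same. So what can you say of the two paths? The substituted carbon at substituted carbon path and the substituted carbon at unsubstituted carbon path lie too close to name a winner.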